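The 2-thienyl member: `O=[C:8]1[O:10][C@H:7]2[CH:9]=[CH:6][C@:5]1(F)[CH:11]=[C:1]2c1cccs1>>O=[C:8]=[O:10].F[c:5]1[cH:6][cH:9][cH:7][c:1](-c2cccs2)[cH:11]1`. The hydrogen member: `O=[C:8]1[O:10][C@@H:7]2[CH:9]=[CH:6][C@@:5]1(F)[CH:11]=[CH:1]2>>O=[C:8]=[O:10].F[c:5]1[cH:6][cH:9][cH:7][cH:1][cH:11]1`. Read from left to right, both reactions drawn here are of one class: each is a retro-Diels-Alder loss of carbon dioxide from the bicyclic adduct of a 2-pyrone and an alkyne.

What stays the same in both: the bicyclic core, its atom labels and the fluorine on C5. C5 and C7 are the bridgeheads, and C7 carries one hydrogen. Three bridges of two atoms join them: C6 and C9, drawn with a double bond between them; C11 and C1, also drawn with a double bond; and C8 and O10, the ester unit, with C8 bonded to C5 and O10 bonded to C7. C8 also carries the carbonyl oxygen. Two bonds break in each reaction, C5-C8 and C7-O10, and the drawing marks no new bond between atoms that were apart. Those two bonds tie the ester bridge to the bridgeheads, so the bridge leaves as one unit, and O10-C8 rises to a double bond. The six carbons C1, C7, C9, C6, C5 and C11 stay in one ring, which is a benzene ring in the product. The one change between the members is the group on C1: a 2-thienyl group in the 2-thienyl member, a hydrogen in the hydrogen member. C1 is an end of neither breaking bond. It stands next to C7, an end of C7-O10, and two bonds away from C5 by way of C11. Carbon dioxide is a product of both; the other product is fluorobenzene for the hydrogen member and, for the 2-thienyl member, a fluorobenzene with the 2-thienyl group on C1.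

The numbers compared are barriers at B3LYP-D3(BJ)/def2-SVP in the gas phase; each structure is optimised at B3LYP-D3(BJ)/def2-SVP, and the harmonic frequencies are computed on it at the same level; a gap is called only where it is larger than 1.0 kcal/mol; a barrier means, for both members, the height above the reactant at its lowest located minimum; zero-point-corrected means that the zero-point energy of the harmonic vibrations is added to the electronic energy. In electronic energy the barrier is 14.9 kcal/mol for the 2-thienyl member and 13.1 kcal/mol for the hydrogen member; the gap is 1.8 kcal/mol, and the lower barrier is the hydrogen member's. The 2-thienyl member's barrier stands at 13.3 kcal/mol and the hydrogen member's at 11.6 kcal/mol in the zero-point-corrected energy; the hydrogen member's is the lower by 1.7 kcal/mol. The barriers move by -1.6 kcal/mol for the 2-thienyl member and by -1.5 kcal/mol for the hydrogen member between electronic energy and the zero-point-corrected energy; with its sign, as the hydrogen member's barrier less the 2-thienyl member's, the gap reads -1.8 kcal/mol and then -1.7 kcal/mol: a move of 0.1 kcal/mol. Over 329 counted pairs, made of 247 reactions of this class, a gap moves by 0.1 kcal/mol in the median where a barrier moves by 1.7 kcal/mol (sizes alone), and by 0.2 kcal/mol or less in eight pairs of ten; the order that is called in electronic energy, in 129 pairs, stands in the zero-point-corrected energy in 123, is turned round in none and is too close to call in 6; this pair is among those counted. Turning to a further pair of the class, the gap in the zero-point-corrected energy is estimated as the gap in electronic energy, plus or minus 0.2 kcal/mol in eight cases of ten; a single barrier is another matter: its median move, 1.7 kcal/mol, is at least twice the gap's, 0.1 kcal/mol; none of these numbers says how accurate the harmonic treatment is. For this pair the gap's move is 0.1 kcal/mol: within the 0.2 kcal/mol that covers eight cases of ten; the order of the two holds, with the hydrogen member the lower in electronic energy as in the zero-point-corrected energy.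

How often such an estimate holds was counted on some computed cases of the class; for further cases it may hold less often.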